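`[C@@H:7]1([C@@H]([CH2:3]1)c1ccccc1)[C:1](=[O:2])[N:6]1[CH2:5][C@H](CC(C)C)N(C([C@@H:4]1CC(C)C)=O)C`

You ask what turns in this amide, and the part that moves is C1-N6, the link between the acyl carbon and the ring nitrogen in `[C@@H:7]1([C@@H]([CH2:3]1)c1ccccc1)[C:1](=[O:2])[N:6]1[CH2:5][C@H](CC(C)C)N(C([C@@H:4]1CC(C)C)=O)C`. No bond forms or breaks: this is a turn about the carbon-nitrogen bond of a tertiary amide. On the nitrogen end, N6 sits in a six-membered ring, with C4 and C5 as its ring neighbours. C4 carries an isobutyl group and is bonded to the ring carbonyl, which leads on to a nitrogen bearing a methyl group. C5 is a methylene attached to the ring carbon that holds the second isobutyl group. On the acyl end, C1 carries O2 and C7, and C7 belongs to a cyclopropane ring with C3 and a carbon bearing a phenyl group. Both energies and geometries come from OrbMol v2, which is a neural network potential. The drawing leaves several things open. Which ring neighbour of N6 lies beside O2 before and after the turn? What do the two groups on N6 do halfway? Does C1-N6 stretch, and does N6 change shape? Does the cyclopropane end stay still? What does the passage cost?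

Take the sides first. The side of O2 is held by C5 in the starting form and by C4 in the final form. At the top of the barrier the torsion angle O2-C1-N6-C5 comes to 70°; it is about 5° in the starting form and about -160° in the final form. The dihedral angle O2-C1-N6-C4 moves from about 155° through -58° at the top of the barrier to about -5°. At the top of the barrier both groups on N6 lean toward O2, one on each face of the carbonyl plane.

Now look at the axis and the atoms on it. In the starting form C1-N6 is 1.37 Å, at the top of the barrier 1.44 Å, in the final form 1.37 Å. The angle sum at N6 goes from 352° in the starting form to about 340° at the top of the barrier and to 355° in the final form. In the starting form C1-O2 is 1.22 Å, at the top of the barrier 1.21 Å, in the final form 1.22 Å.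

Next comes the acyl end. C1-C7 turns as well on the way. The torsion angle N6-C1-C7-C3 is about 165° in the starting form, 30° at the top of the barrier and about -125° in the final form. C1-C7 is 1.50 Å in the starting form, 1.48 Å at the top of the barrier and 1.50 Å in the final form.

Energies come last. Values are gas-phase electronic energy, measured from the starting minimum, where nothing else is named. The passage crosses a saddle point 18.2 kcal/mol above the start in electronic energy, and the same summit presents a barrier of 17.8 kcal/mol in free energy (298 K, one atmosphere, low modes treated after Grimme). The path was traced from one starting conformer. The end lies 4.0 kcal/mol above the start in electronic energy, and in free energy at 298 K the end lies at 3.0 kcal/mol against the start. OrbMol v2 was fitted to ωB97M-V with def2-TZVPD. The final form faces a return barrier of 14.2 kcal/mol in electronic energy. Only one of the two paths over the top was computed.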